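Bonds to make and break in `C[C:7](/[CH:8]=[C:3](/c1cc(F)cc(F)c1)[CH:6]=[CH2:2])=[C:4]=O>>C[C:7]1=[CH:8][C:3](c2cc(F)cc(F)c2)=[CH:6][CH2:2][C:4]1=O`: C4-C2 has to be made, and no bond has to be broken outright. As drawn, from left to right, this step is a six-electron ring closure of a dienylketene to a cyclohexa-2,4-dienone.

Left side: `[CH2:2]=[CH:6]/[C:3](=[CH:8]\[C:7](C)=[C:4]=O)c1cc(F)cc(F)c1` is an open chain with a ketene at one end and a vinyl group at the other. C4 is the ketene carbon, double-bonded to oxygen and to C7. C7 carries a methyl group and has a single bond to C8. C8 has one hydrogen and a double bond to C3. C3 carries an aryl group, a phenyl ring with two fluorines meta to each other and both meta to the attachment point, and has a single bond to C6. C6 has one hydrogen and a double bond to C2, a methylene end with two hydrogens.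

Right side: `C[C:7]1=[CH:8][C:3](c2cc(F)cc(F)c2)=[CH:6][CH2:2][C:4]1=O` is a six-membered all-carbon ring, a cyclic ketone, running C4, C7, C8, C3, C6, C2 and back to C4. The new bond C4-C2 closes that ring. The ketone carbon is C4, and its ring neighbours are C7, with the methyl group, and C2, now a ring methylene.

Bookkeeping for the rest of the chain: C4-C7 drops to a single bond, C8-C3 drops to a single bond, and C6-C2 drops to a single bond. C7-C8 rises to a double bond, and C3-C6 rises to a double bond.

All energies are electronic energies in the gas phase; only the level of the energy changes: the geometries are those of B3LYP-D3(BJ)/def2-SVP; reaction energies are differences between the minima at the two ends of the path. At M06-2X/def2-TZVP this step's reaction energy is -31.1 kcal/mol; at ωB97M-V/def2-TZVP it is -33.1 kcal/mol; the shift is -2.0 kcal/mol. For this class (67 counted steps), the shift has its median at -2.0 kcal/mol; -2.4 kcal/mol to -1.8 kcal/mol holds eight of ten; this step, one of those counted, lies inside that span. Given a further step of the class, its reaction energy at M06-2X/def2-TZVP less 2.0 kcal/mol stands for the one at ωB97M-V/def2-TZVP, with a margin of 0.4 kcal/mol (how far the span above reaches from its median); the margin is on the shift between the two levels alone, not on how accurate either level is. On this step -31.1 kcal/mol less 2.0 kcal/mol gives -33.1 kcal/mol, which is the value computed at ωB97M-V/def2-TZVP to the tenth.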